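Student: When someone quotes the barrier of this step, which number do they mean?

Tutor: Look first at what the drawing holds in `Fc1ccccc1[C:2]#[N+:8][S-:7].Br[C:4]#[CH:5]>>Fc1ccccc1-[c:2]1[n:8][s:7][cH:5][c:4]1Br`. A fluorinated benzene ring sits on C2, with the fluorine on the ring atom next to the one bonded to C2. C2 is triply bonded to N8, and N8 carries S7, which bears the formal negative charge. The other molecule has a bromine on C4 and a hydrogen on C5. Two bonds form, C2-C4 and S7-C5. The product has a five-membered ring that bears the bromine and the fluorinated aryl group.

The step drawn here, read from left to right, is a 1,3-dipolar cycloaddition of a nitrile sulfide to an alkyne.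

The forecaster reasoned that a nitrile sulfide was a fragile dipole of high energy. It expected the barrier of a reactive dipole meeting a polarized alkyne. The forecaster thought the step should run strongly downhill because a weak dipole and a triple bond would be traded for two new sigma bonds and a heterocycle.

Now to your question. For everything below, barriers are counted from the separated molecules; unless something else is named they are given in electronic energy, in the gas phase, at ωB97M-V/def2-TZVP//B3LYP-D3(BJ)/def2-SVP. On that footing the calculation gives a 10.6 kcal/mol barrier in electronic energy above the separated molecules at ωB97M-V/def2-TZVP//B3LYP-D3(BJ)/def2-SVP in the gas phase. The blind forecast of 12.0 kcal/mol for the barrier in electronic energy above the separated molecules at ωB97M-V/def2-TZVP//B3LYP-D3(BJ)/def2-SVP in the gas phase was 1.4 kcal/mol too high, which counts as a hit.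

Every further number belongs to the same saddle point, and each is correct for what it counts. Zero-point energy is the energy of vibration that a molecule keeps even in its lowest vibrational state. With it, the climb comes out as a 10.9 kcal/mol barrier in electronic energy with zero-point energy above the separated molecules at ωB97M-V/def2-TZVP//B3LYP-D3(BJ)/def2-SVP in the gas phase. Enthalpy is the next kind, and here the step has a 10.6 kcal/mol barrier in enthalpy above the separated molecules at ωB97M-V/def2-TZVP//B3LYP-D3(BJ)/def2-SVP in the gas phase. Free energy comes next, with a 21.5 kcal/mol barrier in free energy (harmonic, 1 atm) above the separated molecules at ωB97M-V/def2-TZVP//B3LYP-D3(BJ)/def2-SVP in the gas phase. The treatment of low modes is a further choice, and the scheme after Grimme yields a 22.5 kcal/mol barrier in free energy (low modes after Grimme, 1 atm) above the separated molecules at ωB97M-V/def2-TZVP//B3LYP-D3(BJ)/def2-SVP in the gas phase. The standard state is the last choice, where the harmonic treatment gives a 19.6 kcal/mol barrier in free energy (harmonic, 1 M) above the separated molecules at ωB97M-V/def2-TZVP//B3LYP-D3(BJ)/def2-SVP in the gas phase. The scheme after Grimme gives there a 20.6 kcal/mol barrier in free energy (low modes after Grimme, 1 M) above the separated molecules at ωB97M-V/def2-TZVP//B3LYP-D3(BJ)/def2-SVP in the gas phase.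

All of these start from the separated molecules. A second starting point is the complex of the two partners, the minimum at the reactant end of the path. Counted from that complex, the step shows a 16.4 kcal/mol barrier in electronic energy above the complex of the two partners at ωB97M-V/def2-TZVP//B3LYP-D3(BJ)/def2-SVP in the gas phase. The count from that complex in free energy gives an 18.4 kcal/mol barrier in free energy (harmonic, 1 atm) above the complex of the two partners at ωB97M-V/def2-TZVP//B3LYP-D3(BJ)/def2-SVP in the gas phase.

Where does the step lead? The path shows a reaction energy in electronic energy between the minima at the two ends of the path at ωB97M-V/def2-TZVP//B3LYP-D3(BJ)/def2-SVP in the gas phase that comes to -85.3 kcal/mol. The calculation also reaches a reaction energy in electronic energy between the minima at the two ends of the path at B3LYP-D3(BJ)/def2-SVP in the gas phase that comes to -75.9 kcal/mol. The two sides show a reaction energy in electronic energy between the separate, relaxed molecules of the two sides at ωB97M-V/def2-TZVP//B3LYP-D3(BJ)/def2-SVP in the gas phase that comes to -91.1 kcal/mol. On the reaction energy, the blind forecast of -68.0 kcal/mol for the reaction energy in electronic energy between the separate, relaxed molecules of the two sides at ωB97M-V/def2-TZVP//B3LYP-D3(BJ)/def2-SVP in the gas phase was 23.1 kcal/mol too high.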